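`N#Cc1cccc([N:7]=[N+:8]=[N-:3])c1.N#C[C:1](C#N)=[CH2:9]`

The alkene carbon C1 carries two cyano groups, and its partner C9 is a bare methylene end. On the azide, N7 bears an aryl ring with a cyano group meta to it, N8 stands in the middle of the azide and N3 at its end. The step as drawn is `N#Cc1cccc([N:7]=[N+:8]=[N-:3])c1.N#C[C:1](C#N)=[CH2:9]>>N#Cc1cccc([N:7]2[N:8]=[N:3][C:1](C#N)(C#N)[CH2:9]2)c1`. As drawn, from left to right, this step is a 1,3-dipolar cycloaddition of an azide to an alkene. N7-C9 and N3-C1 form, and C9-C1 and N7-N8 drop to single bonds. The product holds a five-membered ring.

From the structures, the forecaster reasoned that the two cyano groups on C1 should pull down the empty orbital of the alkene and make the step easier than an azide addition to a simple alkene. The forecaster thought that the bending of the azide at N8 should limit that saving. For the reaction energy, the forecaster reasoned that two pi bonds would be traded for two sigma bonds. It reasoned that the lost conjugation of the cyano groups with the double bond should count against that gain. It expected the balance to be a net release of energy.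

The first question is how high the barrier stands. The setting, unless another is named: electronic energy, ωB97M-V/def2-TZVP//B3LYP-D3(BJ)/def2-SVP, the gas phase, with a barrier measured from the separated molecules. The calculation finds a 17.3 kcal/mol barrier in electronic energy above the separated molecules at ωB97M-V/def2-TZVP//B3LYP-D3(BJ)/def2-SVP in the gas phase. The blind forecast of 14.0 kcal/mol for the barrier in electronic energy above the separated molecules at ωB97M-V/def2-TZVP//B3LYP-D3(BJ)/def2-SVP in the gas phase turned out 3.3 kcal/mol too low.

Other kinds of energy give other numbers for the same saddle point. With zero-point energy, the step has an 18.1 kcal/mol barrier in electronic energy with zero-point energy above the separated molecules at ωB97M-V/def2-TZVP//B3LYP-D3(BJ)/def2-SVP in the gas phase. The enthalpy of activation is the enthalpy of the saddle point minus that of the separated molecules, each holding its electronic energy, zero-point energy, thermal energy and pressure-volume term. For enthalpy, the path shows a 17.8 kcal/mol barrier in enthalpy above the separated molecules at ωB97M-V/def2-TZVP//B3LYP-D3(BJ)/def2-SVP in the gas phase. The harmonic treatment of free energy yields a 29.9 kcal/mol barrier in free energy (harmonic, 1 atm) above the separated molecules at ωB97M-V/def2-TZVP//B3LYP-D3(BJ)/def2-SVP in the gas phase. The low modes after Grimme yield a 31.3 kcal/mol barrier in free energy (low modes after Grimme, 1 atm) above the separated molecules at ωB97M-V/def2-TZVP//B3LYP-D3(BJ)/def2-SVP in the gas phase. Changing the standard state brings a 28.1 kcal/mol barrier in free energy (harmonic, 1 M) above the separated molecules at ωB97M-V/def2-TZVP//B3LYP-D3(BJ)/def2-SVP in the gas phase. The same change with the Grimme treatment brings a 29.4 kcal/mol barrier in free energy (low modes after Grimme, 1 M) above the separated molecules at ωB97M-V/def2-TZVP//B3LYP-D3(BJ)/def2-SVP in the gas phase.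

The level of theory is the next thing to vary. Keeping the structures of the saddle point and of the minima on both sides as B3LYP-D3(BJ)/def2-SVP gave them, the barrier in electronic energy above the separated molecules in the gas phase is 12.3 kcal/mol at B3LYP-D3(BJ)/def2-SVP, 18.3 kcal/mol at B3LYP/6-31G(d), 16.1 kcal/mol at B3LYP-D3(BJ)/def2-TZVP, 16.3 kcal/mol at M06-2X/6-311+G(d,p) and 17.3 kcal/mol at ωB97M-V/def2-TZVP. Taking the shifts in turn, from B3LYP-D3(BJ)/def2-SVP to B3LYP/6-31G(d)//B3LYP-D3(BJ)/def2-SVP the barrier, counted from the separated molecules, rises by 6.0 kcal/mol; both barriers are in electronic energy in the gas phase. Next, from B3LYP-D3(BJ)/def2-SVP to B3LYP-D3(BJ)/def2-TZVP//B3LYP-D3(BJ)/def2-SVP the barrier, counted from the separated molecules, rises by 3.8 kcal/mol; both barriers are in electronic energy in the gas phase. Then, from B3LYP-D3(BJ)/def2-SVP to M06-2X/6-311+G(d,p)//B3LYP-D3(BJ)/def2-SVP the barrier, counted from the separated molecules, rises by 4.0 kcal/mol; both barriers are in electronic energy in the gas phase.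

What remains is where the step leads. The path ends with a reaction energy of -15.9 kcal/mol in electronic energy between the minima at the two ends of the path at ωB97M-V/def2-TZVP//B3LYP-D3(BJ)/def2-SVP in the gas phase. The same path shows a reaction energy of -10.3 kcal/mol in electronic energy between the minima at the two ends of the path at B3LYP-D3(BJ)/def2-SVP in the gas phase. The calculation also gives a reaction energy of -19.7 kcal/mol in electronic energy between the separate, relaxed molecules of the two sides at ωB97M-V/def2-TZVP//B3LYP-D3(BJ)/def2-SVP in the gas phase. The blind forecast of -22.0 kcal/mol for the reaction energy in electronic energy between the separate, relaxed molecules of the two sides at ωB97M-V/def2-TZVP//B3LYP-D3(BJ)/def2-SVP in the gas phase turned out 2.3 kcal/mol too low.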